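`CC[N+:8](=[CH2:7])[O-:9].c1coc([C:3]#[N:1])n1>>CC[N:8]1[CH2:7][N:1]=[C:3](c2ncco2)[O:9]1`

`CC[N+:8](=[CH2:7])[O-:9].Fc1cc(F)cc([C:3]#[N:1])c1>>CC[N:8]1[CH2:7][N:1]=[C:3](c2cc(F)cc(F)c2)[O:9]1`

The pair shown is made of two reactions of a single class: each time, from left to right as drawn, a 1,3-dipolar cycloaddition of a nitrone to a cyano group.

The single change between the two structures lies on C3: the oxazol-2-yl member bears an oxazol-2-yl group there, the 3,5-difluorophenyl member a 3,5-difluorophenyl group. On the left-hand side of each reaction stand two separate molecules. One is the same nitrone in both members, with an ethyl group on N8, the methylene carbon C7 bonded to N8, and O9 bonded to N8; N8 has a formal positive charge and O9 a formal negative one. The other is the member's cyano compound, with C3 and N1 as its cyano group. On the right-hand side of each reaction stands one molecule, with a ring of five atoms: N8, C7, N1, C3 and O9.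

Two bonds form in both members, C7-N1 and O9-C3. C7-N8 drops to a single bond. N1-C3, a triple bond on the left-hand side, is a double bond on the right-hand side. The formal charges on N8 and O9 are gone. The changed group is bonded directly to C3, an atom whose bonds change, on both sides: to the cyano carbon on the left, to a carbon of the new ring on the right. In the oxazol-2-yl group the atom bonded to C3 is a ring carbon between the ring oxygen and the ring nitrogen. In the 3,5-difluorophenyl group the atom bonded to C3 is also a ring carbon, and the two fluorine atoms stand further off, each two ring bonds away from it.

Only the medium changes; the reaction energies stay electronic and at B3LYP-D3(BJ)/def2-SVP; reactants and products keep their gas-phase structures, and the solvent model is applied to these in a single-point calculation; a reaction energy is, for both members, the difference between the separate, relaxed molecules of the two sides, left-hand side subtracted from right-hand side; lower means more negative or less positive, and a lower member is named only where the two differ by more than 1.0 kcal/mol.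

In the gas phase the oxazol-2-yl member shows a reaction energy of -29.1 kcal/mol, the 3,5-difluorophenyl member one of -29.7 kcal/mol: a difference of 0.6 kcal/mol, too close to call.

In a conductor-like polarizable continuum model of acetonitrile, -25.4 kcal/mol is computed as the reaction energy of the oxazol-2-yl member, -23.6 kcal/mol as that of the 3,5-difluorophenyl member: the oxazol-2-yl member is lower in reaction energy by 1.8 kcal/mol.

The 3,5-difluorophenyl member's reaction energy less the oxazol-2-yl member's equals the energy of an exchange on paper, in which the 3,5-difluorophenyl member's reaction runs forwards and the oxazol-2-yl member's backwards.

From the gas phase to the conductor-like model of acetonitrile, +3.7 kcal/mol is the shift of the oxazol-2-yl member's reaction energy and +6.1 kcal/mol that of the 3,5-difluorophenyl member's; the difference reads -0.6 kcal/mol in the gas phase and +1.8 kcal/mol in the conductor-like model of acetonitrile and so changes by 2.4 kcal/mol.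

The count for this class covers 48 pairs built from 43 reactions: a pair's difference changes by a median of 0.7 kcal/mol, against 5.1 kcal/mol for a reaction energy alone, both as sizes; in eight pairs out of ten the change is 2.6 kcal/mol or less; 27 pairs can be ranked in the gas phase, and in the conductor-like model of acetonitrile the ranking is unchanged in 25, reversed in 2 and lost, as too close, in none; this pair is one of the pairs counted for the class.

If a pair is a new one of this class, take the difference as it stands in the gas phase and use that value in the conductor-like model of acetonitrile: eight pairs out of ten stay within 2.6 kcal/mol; the lower member stays the lower in 25 of 27 pairs that can be ranked; one reaction energy alone shifts by 5.1 kcal/mol in the median, at least double the 0.7 kcal/mol of a difference; what is measured is the change of medium, not the error of the continuum model.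

This pair's own difference changes by 2.4 kcal/mol between the two settings, within the rule's 2.6 kcal/mol; in the gas phase no lower member can be named, while in the conductor-like model of acetonitrile the oxazol-2-yl member lies lower.

How often such an estimate holds was counted on some computed cases of the class; for further cases it may hold less often.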